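The step `C[C@@:2]1(CC#N)[CH2:9][N:6]1[N:8]=O>>C[C:2](CC#N)=[CH2:9].O=[N+:8]=[N-:6]` has two bonds to break, C2-N6 and C9-N6, and every bond of the products joins atoms already bonded in the reactant. As drawn, from left to right, this step is a cheletropic loss of nitrous oxide from an N-nitrosoaziridine. The reactant holds a three-membered ring with one nitrogen atom. C2 carries a methyl group and a cyanomethyl group, C9 is a methylene end, and N6 bears the nitroso group through N8. On the product side, C2-C9 rises to a double bond, and N6-N8 rises to a double bond as well. The two carbons attached to N6 therefore differ in their substituents, and this raises the central questions of the step. By bond order is meant the Wiberg bond order in the IAO basis, by charge the IAO charge, at B3LYP-D3(BJ)/def2-SVP. Do the two ring bonds to N6 go at one pace, or does one of them run ahead? How far has each come at the saddle point, and where does that point lie between reactant and products?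

The starting ring has C2-N6 at 1.45 Å at the reactant end of the path and C9-N6 at 1.44 Å. The optimised saddle point, which has a single imaginary frequency of 420i cm-1, presents C2-N6 at 2.03 Å and C9-N6 at 1.60 Å at the transition state. How is the motion through this point shared between the two bonds? C2-N6 makes up 72% of the stretching of the two breaking bonds in the imaginary mode, and C9-N6 makes up 28% of the stretching of the two breaking bonds in the imaginary mode. The sequence along the path is plain: along the path C2-N6 changes before C9-N6. The bond orders at the saddle point are a second measure, with a bond order of 0.39 for C2-N6 at the transition state and a bond order of 0.75 for C9-N6. C2-N6 has made 58% of its change in bond order, while C9-N6 has made 22% of its change in bond order. The two links that stay in place appear here with a bond order of 1.19 for C2-C9 and a bond order of 1.51 for N6-N8. The calculation assigns this structure a synchronicity of 0.54 at the transition state. Is there an intermediate on the way, and how is the saddle point placed? The path has a single stage, and the transition state is central.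

Does the nitrogen atom that is being released take up charge as its two carbon partners let go? The computed structures carry N6 with a charge of -0.14 e at the reactant end of the path and N6 with a charge of -0.25 e at the transition state. The ring carbon with the two substituents appears as C2 with a charge of 0.15 e at the reactant end of the path and C2 with a charge of 0.17 e at the transition state.

How high is the climb to this structure, and where does the step end? Energies are given in electronic energy at ωB97M-V/def2-TZVP//B3LYP-D3(BJ)/def2-SVP in the gas phase, unless something else is named, and a barrier is counted from the reactant at its lowest located minimum. The calculation gives a 28.5 kcal/mol barrier in electronic energy above the reactant at its lowest located minimum at ωB97M-V/def2-TZVP//B3LYP-D3(BJ)/def2-SVP in the gas phase. The profile ends with a reaction energy in electronic energy between the separate, relaxed molecules of the two sides at ωB97M-V/def2-TZVP//B3LYP-D3(BJ)/def2-SVP in the gas phase that comes to -21.6 kcal/mol.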